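In `CC[NH+:1](CC)[BH3-:8]`, N1 carries two ethyl groups, the hydrogen H1 and the boron B8, and as drawn it bears the positive formal charge. B8 bears the negative formal charge and holds three hydrogens, H8 among them. In `C[C:3](CF)=[O:2]`, C3 is double-bonded to O2 and carries a methyl group and a fluoromethyl group. The fluorine stands one carbon away from C3. The step as drawn is `CC[NH+:1](CC)[BH3-:8].C[C:3](CF)=[O:2]>>CC[N:1](CC)[BH2:8].C[C@H:3](CF)[OH:2]`. The step drawn here, read from left to right, is a transfer of two hydrogens from an amine borane to a carbonyl group.

Reading the two sides against each other, H1 moves from N1 to O2 and H8 moves from B8 to C3. Two bonds form, H1-O2 and H8-C3, and two break, H1-N1 and B8-H8. C3-O2 drops to a single bond, and C3 then carries four different groups: methyl, fluoromethyl, hydroxyl and hydrogen. N1 and B8 stay joined on the right-hand side.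

The drawing leaves three matters open: the place of the transition state, its height, and the timing of the four bonds. For the numbers that bear on these matters, energies are given in electronic energy at B3LYP-D3(BJ)/def2-SVP in the gas phase and a barrier is counted from the complex of the two partners, unless something else is named. By bond order is meant the Wiberg bond order in the IAO basis.

Where on the path does the transition state lie? The transition state lies at 40% of the stretch of the path in which the bonds change, and judged by how far the bond changes have come, the transition state is early. Attention at this point goes to the two hydrogens in transit, H1 and H8. The point at 40% of the stretch of the path in which the bonds change has an electronic energy at B3LYP-D3(BJ)/def2-SVP in the gas phase of 12.3 kcal/mol above the complex of the two partners, with 1.37 Å for H1-O2 (bond order 0.29), 1.34 Å for H8-C3 (0.45), 1.14 Å for H1-N1 (0.59), 1.39 Å for B8-H8 (0.47). How high is that saddle point? The calculation finds a barrier that comes to 12.3 kcal/mol in electronic energy above the complex of the two partners at B3LYP-D3(BJ)/def2-SVP in the gas phase. Beside it stands a barrier that comes to 17.0 kcal/mol in electronic energy above the complex of the two partners at ωB97M-V/def2-TZVP//B3LYP-D3(BJ)/def2-SVP in the gas phase.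

The bonds around H8 come next. How far along is B8-H8 at the transition state, set against H8-C3? B8-H8 and H8-C3 are about equally far along at the transition state. And how does B8-H8 stand against H1-N1, the bond broken at the other hydrogen? At the transition state, H1-N1 is less advanced than B8-H8. And against H1-O2, the new bond at H1? At the transition state, B8-H8 is further along than H1-O2.

Do H1-O2 and H1-N1 change together or one after the other? Along the path H1-O2 and H1-N1 change together. H1-O2 is half changed at 45% of the stretch of the path in which the bonds change, and H1-N1 is half changed at 45% of that stretch. What of the two bonds at H8 along the path? B8-H8 is half changed at 39% of that stretch, and H8-C3 is half changed at 40% of that stretch. Along the path the bonds change in one stage.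

Then the bonds to read are H1-N1 and B8-H8, the two that break. The point at 99% of the stretch of the path in which the bonds change has an electronic energy at B3LYP-D3(BJ)/def2-SVP in the gas phase of 6.2 kcal/mol below the complex of the two partners, with 0.97 Å for H1-O2 (bond order 0.81), 1.11 Å for H8-C3 (0.86), 1.97 Å for H1-N1 (0.06), 1.91 Å for B8-H8 (0.07). The point at 99% of that stretch is not the path's end: its energy stands 5.5 kcal/mol above the minimum at the product end of the path. The calculation arrives at a reaction energy that comes to -11.7 kcal/mol in electronic energy between the minima at the two ends of the path at B3LYP-D3(BJ)/def2-SVP in the gas phase.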